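`CC(=O)OC[C:4]1=[CH:2][CH:9]=[CH:3][S:8][C:7]1(C)C>>CC(=O)OC[C:4](/[CH:2]=[CH:9]\[CH:3]=[S:8])=[C:7](C)C`

`C[C:7]1(C)[CH:4]=[CH:2][CH:9]=[CH:3][S:8]1>>C[C:7](C)=[CH:4]/[CH:2]=[CH:9]\[CH:3]=[S:8]`

One class holds both reactions shown: taken from left to right as drawn, either one is a six-electron ring opening of a 2H-thiopyran, in which the bond from sulfur to the saturated ring carbon breaks, to an open-chain thiocarbonyl compound with a cis middle double bond.

The single change between the two structures sits on C4: the acetoxymethyl member carries an acetoxymethyl group there, and the hydrogen member carries a hydrogen atom. On the left-hand side of each reaction I see a six-membered ring holding one sulfur atom. On the right-hand side that ring is open, and I see a chain with sulfur at one end and C7, with its two methyl groups, at the other. The bond changes are alike in both members. S8-C7 breaks, and that is the one bond gone from the drawing. S8-C3, C7-C4 and C2-C9 each rise to a double bond. C4-C2 and C9-C3, the two double bonds of the ring, each drop to a single bond. The changed group therefore stands directly on an atom whose bonds change. On the left-hand side it sits on a ring carbon, next to C7, the carbon that parts from sulfur. On the right-hand side it sits on a chain carbon, and that carbon is the one double-bonded to C7.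

Reaction energies are ranked with their signs, the more negative being the lower, and not ranked at 1.0 kcal/mol or less apart; in the solvent model no structure is relaxed again: reactants and products stand as optimised in the gas phase; either member's reaction energy is a difference between the reactant and the product, each at its lowest located minimum: right-hand side less left-hand side; the four reaction energies are electronic energies, computed at B3LYP-D3(BJ)/def2-SVP.

The acetoxymethyl member's reaction energy in the gas phase amounts to 15.9 kcal/mol, the hydrogen member's to 10.9 kcal/mol; the difference comes to 5.0 kcal/mol, and the lower value belongs to the hydrogen member.

For the reaction energy in a conductor-like polarizable continuum model of acetonitrile the calculation returns 14.7 kcal/mol for the acetoxymethyl member and 8.2 kcal/mol for the hydrogen member; the two differ by 6.5 kcal/mol, with the hydrogen member the lower.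

Subtracting the acetoxymethyl member's reaction energy from the hydrogen member's gives the energy of a formal exchange: the hydrogen member's reaction forwards, the acetoxymethyl member's backwards.

The acetoxymethyl member's reaction energy shifts by -1.2 kcal/mol between the gas phase and the conductor-like model of acetonitrile; the hydrogen member's shifts by -2.7 kcal/mol; the difference between the two changes by 1.5 kcal/mol, from -5.0 kcal/mol to -6.5 kcal/mol.

The count for this class covers 222 pairs built from 205 reactions: this change of medium shifts a reaction energy by 1.5 kcal/mol and the difference within a pair by 0.6 kcal/mol, median sizes; in eight pairs out of ten the difference changes by at most 1.3 kcal/mol; a lower member can be named in the gas phase in 181 pairs: in the conductor-like model of acetonitrile the same member is lower in 173, the other in none, and the call is too close in 8; this pair was itself counted.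

For a pair of the class that was not counted, take the difference as it stands in the gas phase and use that value in the conductor-like model of acetonitrile: eight pairs out of ten stay within 1.3 kcal/mol; of the 181 ranked pairs the ranking survives in 173; for a single reaction energy the median shift is 1.5 kcal/mol, two times the difference's 0.6 kcal/mol or more; the accuracy of the continuum model is not what these counts test.

Held against that rule, this pair's difference changes by 1.5 kcal/mol, outside the rule's 1.3 kcal/mol; and the hydrogen member keeps the lower reaction energy from the gas phase to the conductor-like model of acetonitrile.

How often such an estimate holds was counted on some computed cases of the class; for further cases it may hold less often.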